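On the ketene side, `[O:3]=[C:5]=[CH:8][C:4](=[O:1])c1c(F)c(F)c(F)c(F)c1F`, a pentafluorophenyl group sits directly on the ketone carbon C4, and C4 carries O1 as its carbonyl oxygen. Next to C4 stands C8, a carbon with one hydrogen. C8 is double-bonded to the ketene carbon C5, and C5 is double-bonded to O3. The alkyne, `C[C:2]#[C:9]C`, is symmetrical as drawn: C2 and C9 are joined by the triple bond, and each carries one methyl group. The reaction with its labels is `Fc1c(F)c(F)c([C:4]([CH:8]=[C:5]=[O:3])=[O:1])c(F)c1F.C[C:2]#[C:9]C>>C[c:2]1[o:1][c:4](-c2c(F)c(F)c(F)c(F)c2F)[cH:8][c:5](=[O:3])[c:9]1C`. The step drawn here, read from left to right, is a [4+2] cycloaddition of an alpha-oxoketene with an alkyne to a 4H-pyran-4-one.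

Reading the labels across the arrow, two bonds must form, each to one of the alkyne carbons. The ketone oxygen O1 bonds to C2, and O1-C2 is a new bond. The ketene carbon C5 bonds to C9, and C5-C9 is a new bond. No bond breaks as drawn, and nothing leaves: every atom of the two reactants is in the product. Inside the former ketene, O1-C4 drops to a single bond, C4-C8 rises to a double bond, and C8-C5 drops to a single bond. C2-C9, the triple bond of the alkyne, drops to a double bond. The pentafluorophenyl group and the two methyl groups are the same on both sides of the arrow.

The product, `C[c:2]1[o:1][c:4](-c2c(F)c(F)c(F)c(F)c2F)[cH:8][c:5](=[O:3])[c:9]1C`, has a new six-membered ring with one oxygen among its members. C2 now bears O1 and its methyl group, and C9 bears C5 and its methyl group. C4 bears O1 and the pentafluorophenyl group, C8 keeps its hydrogen, and C5 bears O3 as a ring carbonyl oxygen.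

Both barriers count from the separated molecules, at B3LYP-D3(BJ)/def2-SVP in the gas phase, with geometries and harmonic frequencies of that level; in this class two molecules meet at the saddle point. Vibrations keep half a quantum each even at absolute zero: the zero-point energy; its change on the way to the saddle point goes into the barrier. In electronic energy 11.8 kcal/mol, with zero-point energy 12.8 kcal/mol: this reaction's correction comes to +1.0 kcal/mol. Over 239 counted reactions of the class: a median of +1.0 kcal/mol, +0.7 kcal/mol to +1.3 kcal/mol for four in five. Adding 1.0 kcal/mol to the electronic barrier of each of these reactions gave the one with zero-point energy to within 0.3 kcal/mol in at least four cases in five: the margin to keep. Here: 11.8 kcal/mol plus 1.0 kcal/mol makes 12.8 kcal/mol, against 12.8 kcal/mol computed: 0.0 kcal/mol apart, inside the margin. B3LYP-D3(BJ)/def2-SVP puts this step's electronic barrier too low: on the same geometries ωB97M-V/def2-TZVP gives 18.9 kcal/mol.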